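In `C[O:8][C:2][CH2:5]C(F)F>>C[O:8]/[CH:2]=[CH:5]\C(F)F`, the bond H5-C2 has to form and the bond H5-C5 has to break. As drawn, from left to right, this step is a 1,2-shift of hydrogen in a singlet carbene. On the left, C2 carries the oxygen O8 with its methyl group, is joined to C5, and holds no hydrogen, while C5 carries two hydrogens, H5 among them, and the difluoromethyl group. On the right, the former H5 is bonded to C2 and C5 keeps one hydrogen. C5-C2 rises to a double bond in the same step.

The drawing names the atoms that change, and it carries no energy. How high is the saddle point between the two ends? What value does that height take when the level of theory changes and the structures stay as they are? How far does a continuum of solvent move it? And where does the step end, counted from its start?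

One and the same saddle point can carry several correct barriers, each tied to its own way of counting, so the convention comes before the number. Unless something else is named, an energy here is an electronic energy at ωB97M-V/def2-TZVP on geometries from B3LYP-D3(BJ)/def2-SVP in the gas phase, and a barrier is counted from the reactant at its lowest located minimum. Counted that way, the step has a 27.2 kcal/mol barrier in electronic energy above the reactant at its lowest located minimum at ωB97M-V/def2-TZVP//B3LYP-D3(BJ)/def2-SVP in the gas phase.

Now the same structures at other levels of theory. Keeping the structures of the saddle point and of the minima on both sides as B3LYP-D3(BJ)/def2-SVP gave them, the barrier in electronic energy above the reactant at its lowest located minimum in the gas phase is 25.5 kcal/mol at B3LYP-D3(BJ)/def2-SVP, 28.2 kcal/mol at B3LYP/6-31G(d), 23.9 kcal/mol at PBE0-D3(BJ)/def2-SVP and 27.2 kcal/mol at ωB97M-V/def2-TZVP. Each shift can also be set against the level that supplied the geometries. Going from B3LYP-D3(BJ)/def2-SVP to B3LYP/6-31G(d)//B3LYP-D3(BJ)/def2-SVP, in electronic energy in the gas phase, raises the barrier, counted from the reactant at its lowest located minimum, by 2.7 kcal/mol. For the second comparison, going from B3LYP-D3(BJ)/def2-SVP to PBE0-D3(BJ)/def2-SVP//B3LYP-D3(BJ)/def2-SVP, in electronic energy in the gas phase, lowers the barrier, counted from the reactant at its lowest located minimum, by 1.6 kcal/mol.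

Two solvents enter next, each through two continuum models. With the first solvent, going from the gas phase to a conductor-like polarizable continuum model of acetonitrile at B3LYP-D3(BJ)/def2-SVP, in electronic energy, moves the barrier, counted from the reactant at its lowest located minimum, by 1.0 kcal/mol, which counts as about the same. With the second model of that solvent, going from the gas phase to the SMD (solvation model based on density) continuum model of acetonitrile at B3LYP-D3(BJ)/def2-SVP, in electronic energy, moves the barrier, counted from the reactant at its lowest located minimum, by 0.6 kcal/mol, which counts as about the same. Turning to the other solvent, going from the gas phase to a conductor-like polarizable continuum model of toluene at B3LYP-D3(BJ)/def2-SVP, in electronic energy, moves the barrier, counted from the reactant at its lowest located minimum, by 0.6 kcal/mol, which counts as about the same. With its second model, going from the gas phase to the SMD (solvation model based on density) continuum model of toluene at B3LYP-D3(BJ)/def2-SVP, in electronic energy, moves the barrier, counted from the reactant at its lowest located minimum, by 0.1 kcal/mol, which counts as about the same.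

There remains the place where the hydrogen shift leads. The step has a reaction energy in electronic energy between the minima at the two ends of the path at B3LYP-D3(BJ)/def2-SVP in the gas phase that comes to -41.8 kcal/mol. It also has a reaction energy in electronic energy between the minima at the two ends of the path at ωB97M-V/def2-TZVP//B3LYP-D3(BJ)/def2-SVP in the gas phase that comes to -38.3 kcal/mol.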